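In `C[C:7](C)(C=O)[c:2]1[n:9][o:5][c:6](=O)[o:3]1>>C[C:7](C)(C=O)[N:9]=[C:2]=[O:3].O=[C:6]=[O:5]`, carbon C7 bears two methyl groups and an aldehyde group, and its fourth bond runs to the ring carbon C2. As drawn, from left to right, this step is a loss of carbon dioxide from a dioxazolone to an isocyanate (the Lossen type). The ring of the reactant `C[C:7](C)(C=O)[c:2]1[n:9][o:5][c:6](=O)[o:3]1` has five atoms: two carbons, two oxygens and one nitrogen. Within it, C6 stands between O3 and O5 and carries an exocyclic carbonyl oxygen, while N9 is joined to O5. The product side holds two separate molecules, and neither has a ring. One is the isocyanate `C[C:7](C)(C=O)[N:9]=[C:2]=[O:3]`, whose isocyanate group is made up of the former ring atoms N9, C2 and O3. The other is carbon dioxide, `O=[C:6]=[O:5]`, made up of C6, O5 and the exocyclic oxygen. The new bond on the product side is C7-N9, which attaches C7 to nitrogen where the reactant has it attached to carbon. Three bonds are gone: C7-C2, N9-O5 and C6-O3. The ring is therefore cut in two places, at N9-O5 and at C6-O3, and these two cuts separate the atoms of the two products. C2-O3 rises to a double bond in the isocyanate. O5-C6 rises to a double bond in carbon dioxide. In this class one molecule becomes two; both reaction energies are differences between the separate, relaxed molecules of the two sides, product side less reactant side; a single level serves throughout, B3LYP-D3(BJ)/def2-SVP in the gas phase, for geometries and harmonic frequencies too. This step's reaction energy: -43.9 kcal/mol in electronic energy, -46.4 kcal/mol with zero-point energy; the correction is -2.5 kcal/mol. The correction is a change in zero-point energy, the energy that every vibration keeps even at absolute zero: where one molecule splits, some of its vibrations turn into translation and rotation of the two parts, which takes from the product side's zero-point energy. For the 8,144 computed steps of whatever class in which one molecule becomes two, the largest with 24 non-hydrogen atoms, -3.8 kcal/mol is the median correction, and from -5.0 kcal/mol to -2.4 kcal/mol lie four in five; so a step of no known class is estimated by its electronic reaction energy less 3.8 kcal/mol, with 1.4 kcal/mol as the margin. Counting this class alone, 256 steps give a median correction of -2.6 kcal/mol, four in five between -2.8 kcal/mol and -2.5 kcal/mol; this step lies at the upper end of that range. The class's rule gives a further step's reaction energy with zero-point energy as its electronic reaction energy less 2.6 kcal/mol, give or take 0.2 kcal/mol, as far as that range reaches from the median; the two margins come from how far the corrections scatter; the error of the level itself is in neither. This step by the coarser rule: -47.7 kcal/mol, against -46.4 kcal/mol from the calculation, a gap of 1.3 kcal/mol, inside that rule's margin of 1.4 kcal/mol. With the class known, -43.9 kcal/mol less 2.6 kcal/mol comes to -46.5 kcal/mol, which leaves 0.1 kcal/mol to the computed -46.4 kcal/mol, inside the class's margin of 0.2 kcal/mol; on this step the class's rule is the closer of the two.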